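Take a look at this step with me, and keep your eye on the labels: `CO[C:8]1=[C:1]([Si](C)(C)C)[CH2:2][N:5]=[N:9][CH2:7]1>>CO[C:8]([C:1]([Si](C)(C)C)=[CH2:2])=[CH2:7].[N:5]#[N:9]`.

The forecaster's first thought was that expelling dinitrogen should be enormously downhill.

As drawn, from left to right, this step is a retro-Diels-Alder loss of dinitrogen from a 3,6-dihydropyridazine to a diene.

Before we follow that thought any further, read the reactant with me, atom by atom. The ring has six atoms, four carbons and two nitrogens. C8 carries the methoxy group and C1 carries the trimethylsilyl group, and those two carbons share the double bond of the ring. N5 and N9 share a second double bond on the opposite side. Between these two units stand the two methylene carbons, C2 and C7.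

Which bonds must go? C2-N5 and C7-N9 break, and that frees the two nitrogens as dinitrogen, with N9-N5 ending up as its triple bond. What remains on the carbon side? C2-C1 rises to a double bond, C8-C7 rises to a double bond, and C1-C8 drops to a single bond. On the right of the arrow you therefore see a diene with two methylene ends, and the methoxy group and the trimethylsilyl group sit on its two inner carbons.

Now cover everything else and keep only these drawings in hand. Where on the path should the transition state stand? The forecaster reasoned that so large a driving force should place it early. It pictured the breaking bonds as only modestly stretched at that point, and it pictured the ring as still recognisably intact.

How high should the barrier be? The forecaster argued that much of the driving force should already be felt as the bonds stretch, and that the barrier should be correspondingly moderate. It reasoned that the methoxy group should lower the barrier somewhat as well.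

And what about the two breaking bonds? The forecaster thought that the methoxy group on C8 should feed electron density toward C7 as C7-N9 loosened, and that C7-N9 should therefore stretch the further. The trimethylsilyl group on C1 was thought to offer C2 only weak help, so C2-N5 should stretch slightly less. The two lengths were expected to differ only a little.

Let us turn to the calculation, and to its terms: energies are given in electronic energy at ωB97M-V/def2-TZVP//B3LYP-D3(BJ)/def2-SVP in the gas phase, unless something else is named, and a barrier is counted from the minimum at the reactant end of the path.

How much does the whole step release? The calculation puts it at a -39.5 kcal/mol reaction energy in electronic energy between the minima at the two ends of the path at ωB97M-V/def2-TZVP//B3LYP-D3(BJ)/def2-SVP in the gas phase.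

Does a continuum around the molecule change the height of the pass?

Going from the gas phase to a conductor-like polarizable continuum model of toluene at B3LYP-D3(BJ)/def2-SVP, in electronic energy, raises the barrier, counted from the reactant at its lowest located minimum, by 1.2 kcal/mol.

Going from the gas phase to a conductor-like polarizable continuum model of acetonitrile at B3LYP-D3(BJ)/def2-SVP, in electronic energy, raises the barrier, counted from the reactant at its lowest located minimum, by 2.2 kcal/mol.

Back in the gas phase, how high is the climb itself, and how much does the method matter? With the saddle point and the minima on both sides kept as optimised at B3LYP-D3(BJ)/def2-SVP, the barrier in electronic energy above the minimum at the reactant end of the path in the gas phase comes to 9.2 kcal/mol at B3LYP-D3(BJ)/def2-SVP, 8.7 kcal/mol at B3LYP-D3(BJ)/6-31G(d), 12.0 kcal/mol at M06-2X/6-31G(d), 13.5 kcal/mol at ωB97X-D/def2-TZVP and 12.6 kcal/mol at ωB97M-V/def2-TZVP. The blind forecast of 23.0 kcal/mol for the barrier in electronic energy above the minimum at the reactant end of the path at ωB97M-V/def2-TZVP//B3LYP-D3(BJ)/def2-SVP in the gas phase came out 10.4 kcal/mol too high.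

Now go to the saddle point and measure the two bonds that break. The optimised structures give a C2-N5 distance of 1.50 Å at the reactant end of the path and a C2-N5 distance of 1.75 Å at the transition state. The forecast of 2.10 Å for C2-N5 came out 0.35 Å too long.

The other breaking bond starts from a C7-N9 distance of 1.51 Å at the reactant end of the path and arrives at a C7-N9 distance of 1.90 Å at the transition state. The forecast of 2.24 Å for C7-N9 came out 0.34 Å too long.

Lengths alone tell you only part of the story, so what about the electrons shared in each bond? You need one more convention for that: the bond orders are of Wiberg's kind, in the IAO basis and the charges are IAO charges, at B3LYP-D3(BJ)/def2-SVP. Of the two breaking bonds, the bond order of C2-N5 at the transition state, 0.64, is larger than that of C7-N9, 0.56.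

What do the bonds of the emerging diene look like at that point? Its two outer links show a bond order of 1.25 for C2-C1 at the transition state and a bond order of 1.26 for C8-C7. The two remaining changing bonds show a bond order of 1.47 for C1-C8 and a bond order of 2.34 for N9-N5.

How far has each breaking bond come? C2-N5 stands at 33% of its change in bond order, and C7-N9 stands at 41% of its change in bond order. On average the two breaking bonds stand at 37% of their change in bond order, and the calculation gives a synchronicity of 0.89 at the transition state.

Does anything stand between the two ends of the path? The path runs in one stage.

So where on that path does the saddle point stand? The blind forecast that the transition state would be early holds: the transition state is early.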